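On the two partners of `Clc1ccccc1[C:6]#[N+:5][O-:3].C/[CH:8]=[CH:9]/C=O>>C[C@H:8]1[O:3][N:5]=[C:6](c2ccccc2Cl)[C@@H:9]1C=O`, C6 carries an ortho-chlorophenyl ring and is bound to N5, which in turn carries the terminal O3, while the alkene has the aldehyde group on C9 and a methyl group on C8. As drawn, from left to right, this step is a 1,3-dipolar cycloaddition of a nitrile oxide to an alkene. The new bonds C6-C9 and O3-C8 form, C9-C8 drops to a single bond, N5-C6 drops from a triple to a double bond, and a five-membered ring closes through O3, N5, C6, C9 and C8.

The forecaster reasoned that the aldehyde on C9 lowered the empty orbital of the alkene. The forecaster mistakenly judged the pairing of the dipole carbon C6 with the formyl-bearing C9 to be electronically less than ideal, when this orientation in fact matches the nucleophilic O3 with the electrophilic C8. It expected the barrier to stand above that of a simple nitrile oxide with an unsubstituted alkene. The methyl group on C8 and the twisted ring on C6 were expected to add a slight cost. The forecaster reasoned that two pi bonds were exchanged for two sigma bonds, which should release energy. Lost conjugation of the aldehyde with the alkene should temper that release.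

A number needs a convention: what follows is electronic energy at ωB97M-V/def2-TZVP on geometries from B3LYP-D3(BJ)/def2-SVP in the gas phase wherever nothing else is named, with each barrier counted from the separated molecules. The step has an 11.2 kcal/mol barrier in electronic energy above the separated molecules at ωB97M-V/def2-TZVP//B3LYP-D3(BJ)/def2-SVP in the gas phase. As for the climb, the blind forecast of 14.0 kcal/mol for the barrier in electronic energy above the separated molecules at ωB97M-V/def2-TZVP//B3LYP-D3(BJ)/def2-SVP in the gas phase came out 2.8 kcal/mol too high.

The complex of the two partners is a starting point of its own, and from it the climb comes out as an 18.5 kcal/mol barrier in electronic energy above the complex of the two partners at ωB97M-V/def2-TZVP//B3LYP-D3(BJ)/def2-SVP in the gas phase. The distance between the two zeros can also be read at the level of the geometry. Counted from the complex of the two partners the barrier in electronic energy at B3LYP-D3(BJ)/def2-SVP in the gas phase is 10.0 kcal/mol higher than counted from the separated molecules. Keep basis-set superposition in mind: with a double-zeta basis, partners that sit close use each other's basis functions, so the complex and the saddle point both come out a few kcal/mol too low relative to the separated molecules.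

The same structures can then be carried through other methods. Keeping the structures of the saddle point and of the minima on both sides as B3LYP-D3(BJ)/def2-SVP gave them, the barrier in electronic energy above the separated molecules in the gas phase is 6.3 kcal/mol at B3LYP-D3(BJ)/def2-SVP, 4.7 kcal/mol at B3LYP-D3(BJ)/6-31G(d), 6.4 kcal/mol at PBE0-D3(BJ)/def2-SVP, 14.4 kcal/mol at ωB97X-D/def2-TZVP and 11.2 kcal/mol at ωB97M-V/def2-TZVP. Each can be set against the method of the geometry. First, in electronic energy in the gas phase, the change from B3LYP-D3(BJ)/def2-SVP to B3LYP-D3(BJ)/6-31G(d)//B3LYP-D3(BJ)/def2-SVP lowers the barrier, counted from the separated molecules, by 1.6 kcal/mol. Next, in electronic energy in the gas phase, the change from B3LYP-D3(BJ)/def2-SVP to PBE0-D3(BJ)/def2-SVP//B3LYP-D3(BJ)/def2-SVP moves the barrier, counted from the separated molecules, by 0.1 kcal/mol, which counts as about the same. Finally, in electronic energy in the gas phase, the change from B3LYP-D3(BJ)/def2-SVP to ωB97X-D/def2-TZVP//B3LYP-D3(BJ)/def2-SVP raises the barrier, counted from the separated molecules, by 8.1 kcal/mol.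

Continuum media come last. Going from the gas phase to a conductor-like polarizable continuum model of acetonitrile at B3LYP-D3(BJ)/def2-SVP, in electronic energy, raises the barrier, counted from the separated molecules, by 3.3 kcal/mol. Going from the gas phase to the SMD (solvation model based on density) continuum model of acetonitrile at B3LYP-D3(BJ)/def2-SVP, in electronic energy, raises the barrier, counted from the separated molecules, by 3.2 kcal/mol. Going from the gas phase to a conductor-like polarizable continuum model of toluene at B3LYP-D3(BJ)/def2-SVP, in electronic energy, raises the barrier, counted from the separated molecules, by 1.7 kcal/mol. Going from the gas phase to the SMD (solvation model based on density) continuum model of toluene at B3LYP-D3(BJ)/def2-SVP, in electronic energy, raises the barrier, counted from the separated molecules, by 2.5 kcal/mol.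

The step ends with a reaction energy of -24.9 kcal/mol in electronic energy between the minima at the two ends of the path at B3LYP-D3(BJ)/def2-SVP in the gas phase. It also has a reaction energy of -34.7 kcal/mol in electronic energy between the minima at the two ends of the path at ωB97M-V/def2-TZVP//B3LYP-D3(BJ)/def2-SVP in the gas phase. It further has a reaction energy of -44.1 kcal/mol in electronic energy between the separate, relaxed molecules of the two sides at ωB97M-V/def2-TZVP//B3LYP-D3(BJ)/def2-SVP in the gas phase. The blind forecast of -42.0 kcal/mol for the reaction energy in electronic energy between the separate, relaxed molecules of the two sides at ωB97M-V/def2-TZVP//B3LYP-D3(BJ)/def2-SVP in the gas phase came out 2.1 kcal/mol too high.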